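The forecaster saw the structures, the bonds that change, the level of theory and the medium. It saw no number of the calculation. The step in question is `CN(C[C@H]1Cc2ncccc2C[N@@H+:6]1[C@:11](Oc1ccccc1)(OC(C)(C)C)[O-:8])[C@H]1CCCc2cccnc21.[nH:7]1cccc[c:9]1=[O:2]>>C(C)(C)(C)O[C@@:11]([N:6]1Cc2c(C[C@@H]1CN([C@@H]1c3c(CCC1)cccn3)C)nccc2)([OH:8])Oc1ccccc1.c1c[c:9]([OH:2])[n:7]cc1`.

What do the drawn structures say? In the substrate N6 bears H6 and a positive formal charge, and O8 on C11 bears a negative one. C11 also holds a phenoxy group and a tert-butoxy group. The pyridone has H7 on N7 and O2 on C9. In the products the former H7 is bonded to O8, the former H6 is bonded to O2, and neither formal charge remains. The bonds O8-H7 and H6-O2 form; N6-H6 and N7-H7 break. What happens here is a proton relay through 2-pyridone that turns a zwitterionic tetrahedral adduct into the neutral form.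

What should the barrier be, judged from the structures alone? The forecaster reasoned that an ammonium centre beside a naked alkoxide on one carbon was badly stabilised in the gas phase. It reasoned that removing this charge separation would release a great deal of energy. The forecaster thought that the oxygens on C11 would temper the basicity of O8 only somewhat. H7 should therefore move across to O8 almost without cost. The forecaster judged the motion of H6 from N6 to O2 to be the demanding part. It reasoned that zero-point loss of the two stretching modes might lower the free-energy barrier further. It expected a low barrier.

And what should the transition state look like? The forecaster reasoned that an exergonic step would keep H6 closer to N6. It expected the N6-H6 bond to be stretched only moderately and the contact between H6 and O2 to be long.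

Now the energies. Counting starts at the reactant-side minimum, in gas-phase free energy (low modes after Grimme, 298 K, 1 atm); in that minimum the molecules form one complex. The origin of the energies and geometries is a neural network potential named OrbMol v2. For the step as a whole the calculation shows a 2.9 kcal/mol reaction energy, from one end of the path to the other, where the products lie together as one complex. At this level, from complex to complex, the step is uphill, so the guess that it would be exergonic did not hold. The step carries a 5.3 kcal/mol barrier. The blind guess of 4.0 kcal/mol for the barrier ended up 1.3 kcal/mol too low. The start is one located arrangement of the partners, in one conformer, which need not be the lowest.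

Where does H7 stand at the transition state? On the side of the pyridone the structures show N7-H7 at 1.04 Å at the reactant end of the path and an N7-H7 distance of 1.51 Å at the saddle. On the side of the substrate they show an O8-H7 separation of 1.07 Å in the transition structure and an O8-H7 distance of 1.00 Å at the path's end.

How far have the bonds around H7 changed? Bond orders are Wiberg's, taken from GFN2-xTB. In these terms the saddle point has N7-H7 with a bond order of 0.22 in the transition structure and O8-H7 with a bond order of 0.64. The two carbon-oxygen bonds on either side of the relay appear there as C11-O8 with a bond order of 1.09 and O2-C9 with a bond order of 1.33.

What of H6 and its bond to the ammonium nitrogen? The computed structure shows N6-H6 with a bond order of 0.58. The geometries give an N6-H6 separation of 1.04 Å at the path's start and an N6-H6 distance of 1.17 Å in the transition state. The forecast of 1.18 Å for N6-H6 came out 0.01 Å too long.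

One question remains: what of the new bond from H6 to the oxygen of the pyridone? Its computed strength appears as H6-O2 with a bond order of 0.30. In ångström the two pictures hold an H6-O2 distance of 1.00 Å at the path's end and an H6-O2 distance of 1.36 Å at the saddle. The forecast of 1.38 Å for H6-O2 ended up 0.02 Å too long. The potential approximates ωB97M-V with def2-TZVPD. One shift fitted to DFT on similar steps lowered the energy of the saddle point by three tenths of a kcal/mol.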